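Look at the two molecules in `COC[C:7]#[N+:8][S-:9].FC(F)(F)Oc1ccc([C:1]#[N:2])cc1>>COC[c:7]1[n:8][s:9][c:1](-c2ccc(OC(F)(F)F)cc2)[n:2]1`, and start with what sits on the reacting atoms. On the left you have a short chain: C7 carries a methoxymethyl group and is triple-bonded to N8. N8 bears a formal positive charge and is joined to S9, which bears a formal negative charge. In the partner, C1 is triple-bonded to N2, and C1 sits on a benzene ring with a trifluoromethoxy group in the para position. Which bonds have to form? C7-N2 is one new bond, and S9-C1 is the other. The product holds a five-membered ring, with the methoxymethyl group on one of its carbons and the benzene ring on the other.

The step drawn here, read from left to right, is a 1,3-dipolar cycloaddition of a nitrile sulfide to a cyano group.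

Where do the structures come from? The calculation optimised the saddle point and the minima on both sides at B3LYP-D3(BJ)/def2-SVP, and every other level you meet here is a single point on those geometries. That leaves you three questions. How high is the barrier at each level? What is the reaction energy at each level? How far does each single-point barrier lie from the barrier at the geometry's own level?

The setting, unless another is named: electronic energy, B3LYP-D3(BJ)/def2-SVP, the gas phase, with a barrier measured from the separated molecules.

Start with the climb, where the calculation finds a 2.5 kcal/mol barrier in electronic energy above the separated molecules at B3LYP-D3(BJ)/def2-SVP in the gas phase. Now keep the structures and take the first single point. It assigns this saddle point a 7.4 kcal/mol barrier in electronic energy above the separated molecules at M06-2X/6-311+G(d,p)//B3LYP-D3(BJ)/def2-SVP in the gas phase. And the second single point? For the same saddle point it gives an 8.5 kcal/mol barrier in electronic energy above the separated molecules at ωB97X-D/6-311+G(d,p)//B3LYP-D3(BJ)/def2-SVP in the gas phase.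

Now turn to the two ends of the step. The optimised structures start you off with a -54.8 kcal/mol reaction energy in electronic energy between the separate, relaxed molecules of the two sides at B3LYP-D3(BJ)/def2-SVP in the gas phase. The first single point gives a -52.2 kcal/mol reaction energy in electronic energy between the separate, relaxed molecules of the two sides at M06-2X/6-311+G(d,p)//B3LYP-D3(BJ)/def2-SVP in the gas phase. The second gives a -54.7 kcal/mol reaction energy in electronic energy between the separate, relaxed molecules of the two sides at ωB97X-D/6-311+G(d,p)//B3LYP-D3(BJ)/def2-SVP in the gas phase.

What about that last question, the distance from the geometry's own level? Take the levels in the same order. In electronic energy in the gas phase, the change from B3LYP-D3(BJ)/def2-SVP to M06-2X/6-311+G(d,p)//B3LYP-D3(BJ)/def2-SVP raises the barrier, counted from the separated molecules, by 4.9 kcal/mol. For the second single point, in electronic energy in the gas phase, the change from B3LYP-D3(BJ)/def2-SVP to ωB97X-D/6-311+G(d,p)//B3LYP-D3(BJ)/def2-SVP raises the barrier, counted from the separated molecules, by 6.0 kcal/mol.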